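How high is the barrier in `F[C:4](=[CH2:2])[CH:9]=[O:3].C/[CH:5]=[CH:6]/Sc1ccccc1>>C[C@H:5]1[CH2:2][C:4](F)=[CH:9][O:3][C@@H:6]1Sc1ccccc1`, and what does its transition state look like?

At first sight the forecaster reasoned that the fluorine on C4 should pull electron density out of the conjugated unit running from C2 through C4 and C9 to O3. As drawn, from left to right, this step is a hetero-Diels-Alder reaction of a heterodiene with an alkene. The group on the alkene carbon without the donor sits under the heterodiene's two inner atoms, and the donor group on the alkene points away from them. To give the molecules their names, partner A is `[CH2:2]=[C:4](F)[CH:9]=[O:3]`, which bears C2, O3, C4 and C9, and partner B is `C/[CH:5]=[CH:6]/Sc1ccccc1`, which bears C5 and C6.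

Now read the drawing with me. Two new bonds form, C2-C5 and O3-C6, and they close a six-membered ring in the product. In the same step C2-C4 drops to a single bond, C9-O3 drops to a single bond, C5-C6 drops to a single bond, and C4-C9 rises to a double bond. The ring carries the fluorine on C4, the methyl group on C5 and the phenylthio group on C6.

Let us return to the forecaster, who had only this drawing to go on. The forecaster pictured the sulfur lone pair on partner B pushing density onto C5. C5 would then act as the nucleophilic end and attack C2, which should be the most electrophilic carbon of the heterodiene. C6 should become partly cationic in the process and should close onto O3. The forecaster reasoned that sulfur should stabilise the positive charge on C6 while the oxygen should carry the negative charge. It expected C2-C5 to be well advanced at the transition state and O3-C6 to be much longer. The forecaster argued that the fluorine should lower the barrier somewhat. The forecaster concluded that the transition state should lie early because the bond-forming atoms would still stand far apart.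

Those are the expectations, so let us turn to the calculation and take the height of the climb first. Throughout, unless the sentence names something else, read every energy as electronic energy at ωB97M-V/def2-TZVP on geometries from B3LYP-D3(BJ)/def2-SVP in the gas phase and every barrier as measured from the separated molecules. The saddle point joining the two sides has a single imaginary frequency of 458i cm-1, and the path runs in one stage.

How high does that saddle point stand? Keeping the structures of the saddle point and of the minima on both sides as B3LYP-D3(BJ)/def2-SVP gave them, the barrier in electronic energy above the separated molecules in the gas phase is 12.1 kcal/mol at B3LYP-D3(BJ)/def2-SVP, 12.7 kcal/mol at B3LYP-D3(BJ)/6-31G(d), 18.7 kcal/mol at M06-2X/6-311+G(d,p), 18.0 kcal/mol at M06-2X/6-31G(d) and 21.9 kcal/mol at ωB97M-V/def2-TZVP. The blind forecast of 14.0 kcal/mol for the barrier in electronic energy above the separated molecules at ωB97M-V/def2-TZVP//B3LYP-D3(BJ)/def2-SVP in the gas phase was 7.9 kcal/mol too low.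

What does the climb consist of? The 18.0 kcal/mol of electronic energy to distort partner A, the 13.9 kcal/mol of electronic energy to distort partner B and the electronic interaction energy of -19.8 kcal/mol between them add up to the barrier of 12.1 kcal/mol in electronic energy above the separated molecules at B3LYP-D3(BJ)/def2-SVP in the gas phase. The electronic distortion energy of partner B at B3LYP-D3(BJ)/def2-SVP in the gas phase, 13.9 kcal/mol, is smaller than that of partner A, 18.0 kcal/mol.

What does a surrounding continuum do to it? Going from the gas phase to the SMD (solvation model based on density) continuum model of acetonitrile at B3LYP-D3(BJ)/def2-SVP, in electronic energy, raises the barrier, counted from the separated molecules, by 1.2 kcal/mol. For the second medium, going from the gas phase to a conductor-like polarizable continuum model of toluene at B3LYP-D3(BJ)/def2-SVP, in electronic energy, moves the barrier, counted from the separated molecules, by 0.7 kcal/mol: the two values count as about the same. Past the saddle point the step runs on to the ring, and for the whole change the calculation arrives at a reaction energy that comes to -30.1 kcal/mol in electronic energy between the separate, relaxed molecules of the two sides at ωB97M-V/def2-TZVP//B3LYP-D3(BJ)/def2-SVP in the gas phase.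

Now the geometry of the saddle point, one contact at a time. The optimised structure has C2-C5 at 1.92 Å at the transition state. The forecast of 2.15 Å for C2-C5 was 0.23 Å too long. At the oxygen end it has O3-C6 at 2.53 Å. The forecast of 2.75 Å for O3-C6 was 0.22 Å too long. For comparison, the finished ring has C2-C5 at 1.54 Å at the product end of the path and O3-C6 at 1.42 Å.

Lengths are one measure of a saddle point; bond orders and charges are another. Before we read them, note that bond orders are Wiberg bond orders in the IAO basis and charges are IAO charges, at B3LYP-D3(BJ)/def2-SVP. Start with the charge on the two molecules: partner A has taken up 0.26 e of charge at the transition state, and partner B has given up 0.26 e of charge at the transition state. Atom by atom, O3 carries -0.39 e on O3 at the reactant end of the path and -0.48 e on O3 at the transition state. C6 carries -0.26 e on C6 at the reactant end of the path and -0.20 e on C6 at the transition state.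

Inside partner A the saddle point shows a C4-C9 bond order of 1.29, a C2-C4 bond order of 1.32 and a C9-O3 bond order of 1.57. Partner B keeps a C5-C6 bond order of 1.37.

The two new contacts come next. C2-C5 makes up 93% of the stretching of the two forming bonds in the imaginary mode, and O3-C6 makes up 7% of the stretching of the two forming bonds in the imaginary mode. The bond order of C2-C5 at the transition state, 0.55, is larger than that of O3-C6, 0.16. C2-C5 has covered 55% of the way to its product bond order at the transition state, and O3-C6 has covered 17% of the way to its product bond order. On average the two forming bonds stand at 36% of their change in bond order. The blind forecast that the transition state would be early holds: this is an early transition state.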